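On seeing `FC(F)c1c[cH:9][cH:4][cH:5][c:2]1[O:1][CH2:11][CH:8]=[CH2:7]` beside `FC(F)C1=C[CH:9]=[CH:4][C@H:5]([CH2:7][CH:8]=[CH2:11])[C:2]1=[O:1]`, the forecaster thought of a sigmatropic shift of the allyl group from the ether oxygen to a ring carbon next to it. What can be read off the drawings without any number? O1 is bonded to the ring carbon C2 and to the methylene carbon C11. The allyl chain continues through C8 to the terminal carbon C7. C5 is the ring carbon beside C2 that bears only a hydrogen, and the other neighbour of C2 carries the difluoromethyl group. In the product the O1-C11 bond is lost and C5-C7 is a new bond. O1 has become a carbonyl oxygen on C2, the allyl double bond has shifted from C7-C8 to C8-C11, and C5 has four single bonds. The path in question passes through a boat, in which six of the labelled atoms form a ring.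

How high would the climb be? The forecaster reasoned that the ring gives up its cyclic stabilisation on the way to the dienone, and it reasoned that this should raise the barrier of either arrangement of the six atoms. It expected the boat to suffer from eclipsing along the two changing bonds. It also expected a contact between the central allyl hydrogen and the ring, so the boat should lie above the chair. The forecaster thought that the difluoromethyl group would add only a small amount on top.

What of the geometry? The forecaster pictured a long forming carbon-carbon contact and a breaking carbon-oxygen bond that would be only somewhat stretched. It reasoned that the dienone should lie above the ether in energy, and it concluded that this would push the saddle point toward the product side. Its committed guess for the position was late.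

The first thing that has to be known is how far apart the carbon atoms of the new bond stand. The optimised saddle point shows a C5-C7 distance of 2.28 Å at the transition state, and the path ends with a C5-C7 distance of 1.57 Å at the product end of the path. On this distance, the blind forecast of 2.25 Å for C5-C7 at the transition state came out 0.03 Å too short, which counts as a hit. Next comes the ether bond. It starts from an O1-C11 distance of 1.42 Å at the reactant end of the path, and the saddle point has an O1-C11 distance of 2.27 Å at the transition state. The forecast of 1.95 Å for O1-C11 came out 0.32 Å too short.

Distances alone do not tell how much bonding is left, and a sceptic asks for a measure of that. For what follows, charges are IAO charges and bond orders are Wiberg bond orders in the IAO basis, at B3LYP-D3(BJ)/def2-SVP. By this measure the structure holds a bond order of 0.34 for C5-C7 at the transition state and a bond order of 0.21 for O1-C11. How far along its own way is each bond? In the calculation C5-C7 has covered 36% of the way to its product bond order, while O1-C11 has covered 78% of the way to its product bond order. Does the oxygen take up charge as its bond to the allyl group goes? The analysis places -0.33 e on O1 at the reactant end of the path and -0.47 e on O1 at the transition state. The carbonyl bond in the making has a bond order of 1.49 for C2-O1.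

Where on the path does the saddle point then stand? The average is the number to look at: the two forming and breaking bonds have made 57% of their change in bond order on average. Concerning the position, the blind forecast that the transition state would be late does not hold: the transition state is central.

Only the energies remain, and they need a convention: the level is ωB97M-V/def2-TZVP//B3LYP-D3(BJ)/def2-SVP in the gas phase and the energies are given in electronic energy, unless something else is named; a barrier is counted from the reactant at its lowest located minimum. Which side lies above the other? The computed balance is a reaction energy of 9.3 kcal/mol in electronic energy between the separate, relaxed molecules of the two sides at ωB97M-V/def2-TZVP//B3LYP-D3(BJ)/def2-SVP in the gas phase. The boat path itself carries a barrier of 42.9 kcal/mol in electronic energy above the reactant at its lowest located minimum at ωB97M-V/def2-TZVP//B3LYP-D3(BJ)/def2-SVP in the gas phase. As to this height, the blind forecast of 36.0 kcal/mol for the barrier in electronic energy above the reactant at its lowest located minimum at ωB97M-V/def2-TZVP//B3LYP-D3(BJ)/def2-SVP in the gas phase came out 6.9 kcal/mol too low.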